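In `C[C:2](/[N:7]=[CH:8]\N)=[C:4](C)C` the atom C2 carries one methyl group and is doubly bonded to C4, which carries two methyl groups. C2 is also singly bonded to N7, and N7 is doubly bonded to C8, a carbon that bears one hydrogen and an amino group. The two double bonds are thus joined through the C2-N7 single bond, and C4 and C8 are the ends of this chain of four atoms.

What has to change to reach `C[C:2]1=[N:7][CH:8](N)[C:4]1(C)C`? The ends join: C4-C8 forms as a new bond. As drawn, C2-C4 drops to a single bond, C2-N7 rises to a double bond, and C8-N7 drops to a single bond. The product as drawn is a four-membered ring in which the carbon with two methyl groups stands next to the carbon with the amino group.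

What does the arrangement look like at the top of the path? At the saddle point the reacting atoms C2, C4, C8 and N7 form a ring of four atoms. That saddle point and the minima on both sides of it were optimised at B3LYP-D3(BJ)/def2-SVP, and every other level enters as a single point on those structures.

How high is the climb out of the open chain, and how far does the number depend on the level that is named with it? Any answer needs a convention for the energies: the level is B3LYP-D3(BJ)/def2-SVP in the gas phase and the energies are given in electronic energy, unless something else is named; a barrier is counted from the minimum at the reactant end of the path.

How high is the barrier at each level? For this ring closure, with the saddle point and the minima on both sides kept as optimised at B3LYP-D3(BJ)/def2-SVP, the barrier in electronic energy above the minimum at the reactant end of the path in the gas phase comes to 55.2 kcal/mol at B3LYP-D3(BJ)/def2-SVP, 55.3 kcal/mol at B3LYP/def2-SVP, 57.0 kcal/mol at M06-2X/def2-TZVP and 54.8 kcal/mol at ωB97M-V/def2-TZVP.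

What does the closed ring cost against the open chain? At the geometry's own level the calculation gives a reaction energy of 13.0 kcal/mol in electronic energy between the minima at the two ends of the path at B3LYP-D3(BJ)/def2-SVP in the gas phase. The single points yield a reaction energy of 12.7 kcal/mol in electronic energy between the minima at the two ends of the path at B3LYP/def2-SVP//B3LYP-D3(BJ)/def2-SVP in the gas phase. Next comes a reaction energy of 10.1 kcal/mol in electronic energy between the minima at the two ends of the path at M06-2X/def2-TZVP//B3LYP-D3(BJ)/def2-SVP in the gas phase. The remaining level has a reaction energy of 7.2 kcal/mol in electronic energy between the minima at the two ends of the path at ωB97M-V/def2-TZVP//B3LYP-D3(BJ)/def2-SVP in the gas phase.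

How does each barrier stand against that of the geometry's own level? Set against B3LYP-D3(BJ)/def2-SVP, B3LYP/def2-SVP//B3LYP-D3(BJ)/def2-SVP moves the barrier, counted from the minimum at the reactant end of the path, by 0.1 kcal/mol, which counts as about the same, both in electronic energy in the gas phase. Set against B3LYP-D3(BJ)/def2-SVP, M06-2X/def2-TZVP//B3LYP-D3(BJ)/def2-SVP raises the barrier, counted from the minimum at the reactant end of the path, by 1.8 kcal/mol, both in electronic energy in the gas phase. Set against B3LYP-D3(BJ)/def2-SVP, ωB97M-V/def2-TZVP//B3LYP-D3(BJ)/def2-SVP moves the barrier, counted from the minimum at the reactant end of the path, by 0.4 kcal/mol, which counts as about the same, both in electronic energy in the gas phase.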